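`CC(C)(C)[C@@H:5]([O:2][CH:4]=[CH2:9])[CH:6]=[CH2:1]`

Notes to self on the bookkeeping of this step. C9-C1 forms and O2-C5 breaks. Those are the only sigma changes in `CC(C)(C)[C@@H:5]([O:2][CH:4]=[CH2:9])[CH:6]=[CH2:1]>>CC(C)(C)/[CH:5]=[CH:6]\[CH2:1][CH2:9][CH:4]=[O:2]`. Around them the pi bonds shuffle. C4-O2 rises to a double bond, and so the vinyl ether oxygen ends up as the aldehyde oxygen. C5-C6 rises to a double bond. C9-C4 drops to a single bond, and C6-C1 drops to a single bond. The tert-butyl group stays on C5 throughout and takes no part in the bond changes.

Reading the reactant `[CH2:9]=[CH:4][O:2][C@@H:5]([CH:6]=[CH2:1])C(C)(C)C`: O2 links the vinyl unit C4, C9 to the carbinol carbon C5, and C5 carries the other vinyl unit C6, C1. The two terminal methylene carbons, C9 and C1, are the ones that have to meet. At the saddle point the reacting atoms form a ring of six atoms, and its shape is a chair. The product `CC(C)(C)/[CH:5]=[CH:6]\[CH2:1][CH2:9][CH:4]=[O:2]` is an open chain with the new alkene between C5 and C6 and the aldehyde at the other end.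

The saddle point and the minima on both sides were optimised at B3LYP-D3(BJ)/def2-SVP; the remaining levels are single points on those structures. Questions I want answered for later use: how high is the barrier at the level of the geometries? What does going to each of the remaining levels do to it? What is the share of the dispersion term?

Convention before any energy: what follows is electronic energy at B3LYP-D3(BJ)/def2-SVP in the gas phase wherever nothing else is named, with each barrier counted from the reactant at its lowest located minimum.

Shifts come before the barriers, starting with the level that has neither the dispersion term nor the same basis set. In that case, going from B3LYP-D3(BJ)/def2-SVP to B3LYP/6-31G(d)//B3LYP-D3(BJ)/def2-SVP, in electronic energy in the gas phase, moves the barrier, counted from the reactant at its lowest located minimum, by 0.7 kcal/mol, which counts as about the same. For the same basis set with and without the correction, at B3LYP-D3(BJ)/def2-SVP, in electronic energy, the D3(BJ) dispersion term lowers the barrier, counted from the reactant at its lowest located minimum, by 2.5 kcal/mol. With the correction kept and the basis set exchanged, going from B3LYP-D3(BJ)/def2-SVP to B3LYP-D3(BJ)/def2-TZVP//B3LYP-D3(BJ)/def2-SVP, in electronic energy in the gas phase, lowers the barrier, counted from the reactant at its lowest located minimum, by 1.4 kcal/mol. For the remaining level, going from B3LYP-D3(BJ)/def2-SVP to M06-2X/6-311+G(d,p)//B3LYP-D3(BJ)/def2-SVP, in electronic energy in the gas phase, raises the barrier, counted from the reactant at its lowest located minimum, by 6.4 kcal/mol.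

Now the barriers themselves, all in one line to copy from later: the barrier in electronic energy above the reactant at its lowest located minimum in the gas phase, always with the saddle point and the minima on both sides as optimised at B3LYP-D3(BJ)/def2-SVP, comes to 31.3 kcal/mol at B3LYP-D3(BJ)/def2-SVP, 32.0 kcal/mol at B3LYP/6-31G(d), 33.7 kcal/mol at B3LYP/def2-SVP, 29.9 kcal/mol at B3LYP-D3(BJ)/def2-TZVP and 37.6 kcal/mol at M06-2X/6-311+G(d,p).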